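`CC[CH:1]=[N+:8]=[N-:6].COC[C:3]#[C:7]C`

Question: what does replacing the ethyl group on C3 by a methoxymethyl group do to the barrier of this cycloaddition of a diazoalkane onto an internal alkyne, and what can be said of its transition state?

The dipole is `CC[CH:1]=[N+:8]=[N-:6]`: C1 carries an ethyl group and a hydrogen, N8 is the middle nitrogen and N6 the terminal one. The alkyne is `COC[C:3]#[C:7]C` in the methoxymethyl member and `CC[C:3]#[C:7]C` in the ethyl member: C3 carries the group that varies, and C7 carries a methyl group. Both groups begin with a methylene on C3. The next atom along is a methyl carbon in the ethyl member and an oxygen in the methoxymethyl member. The reaction as drawn is `CC[CH:1]=[N+:8]=[N-:6].COC[C:3]#[C:7]C>>CC[C@H:1]1[N:8]=[N:6][C:3](COC)=[C:7]1C`. Two bonds form, C1-C7 and N6-C3, and the varied group therefore stands on an atom that gains a bond.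

The forecaster reasoned that the filled orbital of the dipole would interact with the empty orbital of the alkyne. An ethyl group should slightly raise that empty orbital. The forecaster argued that the oxygen of the methoxymethyl group would pull density out of the triple bond and lower it. The two groups were expected to be alike in size at C3. The forecaster expected the methoxymethyl member to have the lower barrier and guessed a figure for the gap.

Here the level is ωB97M-V/def2-TZVP//B3LYP-D3(BJ)/def2-SVP in the gas phase, energies are told in electronic energy and a barrier is measured from the separated molecules, save where something else is named. On the order of the two members, the blind forecast that the methoxymethyl member would have the lower barrier holds: the barrier in electronic energy above the separated molecules at ωB97M-V/def2-TZVP//B3LYP-D3(BJ)/def2-SVP in the gas phase for the ethyl member, 17.3 kcal/mol, is higher than that for the methoxymethyl member, 14.9 kcal/mol. The blind forecast of 1.5 kcal/mol for the gap by which the methoxymethyl member would lie below the other, both barriers taken in electronic energy above the separated molecules at ωB97M-V/def2-TZVP//B3LYP-D3(BJ)/def2-SVP in the gas phase, came out 0.9 kcal/mol too small, which counts as a hit. For the change at C3, the calculation finds that the barrier in electronic energy above the separated molecules at ωB97M-V/def2-TZVP//B3LYP-D3(BJ)/def2-SVP in the gas phase of the methoxymethyl member lies 2.4 kcal/mol below that of the ethyl member.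

At the transition states, the bond to ask about at the atom bearing the group is N6-C3, and the one at its neighbour C7 is C1-C7. By bond order is meant the Wiberg bond order in the IAO basis, at B3LYP-D3(BJ)/def2-SVP. The two members are about the same in the mean share of their change in bond order that the two forming bonds have made, the share of its change in bond order that C1-C7 has made, the share of its change in bond order that N6-C3 has made and the synchronicity, all at the transition state. The transition state is early in both members.

The step closes the ring of the product, and the reaction energy in electronic energy between the separate, relaxed molecules of the two sides at ωB97M-V/def2-TZVP//B3LYP-D3(BJ)/def2-SVP in the gas phase for the ethyl member, -58.9 kcal/mol, and that for the methoxymethyl member, -59.3 kcal/mol, are about the same. The barriers appear once more in a second comparison, where the barrier in electronic energy above the separated molecules at B3LYP-D3(BJ)/def2-SVP in the gas phase for the methoxymethyl member, 11.7 kcal/mol, is lower than that for the ethyl member, 14.0 kcal/mol.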